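Bonds to make and break, read off `C[C:6]#[N+:4][CH2-:9].C1COC([C:3]#[N:7])O1>>C[C:6]1=[N:4][CH2:9][N:7]=[C:3]1C1OCCO1`: C6-C3 and C9-N7 form, and C3-N7 goes from a triple to a double bond. The step drawn here, read from left to right, is a 1,3-dipolar cycloaddition of a nitrile ylide to a nitrile. On the left stand two molecules. In the ylide `[CH2-:9][N+:4]#[C:6]C`, C6 carries a methyl group and is triply bonded to N4, which has the formal positive charge, and C9 is a methylene end with the formal negative charge. The nitrile `[N:7]#[C:3]C1OCCO1` has its cyano group, made up of C3 and N7, on a carbon of a five-membered ring; that ring carbon stands between the two ring oxygens and also carries one hydrogen. On the right stands one neutral molecule, `C[C:6]1=[N:4][CH2:9][N:7]=[C:3]1C1OCCO1`, with a new five-membered ring of C6, N4, C9, N7 and C3. In that ring, C6 and N4 share a double bond, and C9 is a methylene group between the two nitrogens. The new C6-C3 bond joins the carbon bearing the methyl group to the carbon bearing the oxygen ring. The new C9-N7 bond joins the methylene end to the nitrile nitrogen. The comparison is of electronic energies in the gas phase; both levels are run on one set of geometries, from B3LYP-D3(BJ)/def2-SVP; reaction energies are differences between the separate, relaxed molecules of the two sides. This step's reaction energy is -67.9 kcal/mol at B3LYP-D3(BJ)/def2-SVP and -61.8 kcal/mol at B3LYP-D3(BJ)/def2-TZVP; that is a shift of +6.1 kcal/mol. Within the class, over 39 counted steps, the shift has a median of +6.0 kcal/mol, eight of ten from +5.2 kcal/mol to +6.6 kcal/mol; among those counted, this step lies inside that span. For a further step of this class, add 6.0 kcal/mol to its reaction energy at B3LYP-D3(BJ)/def2-SVP to estimate the one at B3LYP-D3(BJ)/def2-TZVP, usually to within 0.8 kcal/mol, as far as that span reaches from the median; that margin is on the change of level alone. On this step: -67.9 kcal/mol plus 6.0 kcal/mol gives -61.9 kcal/mol; the calculation at B3LYP-D3(BJ)/def2-TZVP has -61.8 kcal/mol, a gap of 0.1 kcal/mol, inside the margin.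

How often such an estimate holds was counted on some computed cases of the class; for further cases it may hold less often.

With the geometries unchanged, a better level, ωB97M-V/def2-TZVP, gives this step a reaction energy of -70.8 kcal/mol.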